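`CN(C)C(=O)[C@@H:4]1[CH2:5][CH2:9][C:7]1=O`

The dimethylamide group sits on C4, which also carries one hydrogen, and the ketone carbon C7 is bonded directly to C4. The other two reacting atoms, C5 and C9, are methylene carbons bonded to each other. The step as drawn is `CN(C)C(=O)[C@@H:4]1[CH2:5][CH2:9][C:7]1=O>>CN(C)C(=O)[CH:4]=[CH2:5].O=[C:7]=[CH2:9]`. The step drawn here, read from left to right, is a [2+2] cycloreversion of a cyclobutanone to a ketene and an alkene. The left side is one molecule, `CN(C)C(=O)[C@@H:4]1[CH2:5][CH2:9][C:7]1=O`, a ketone with a four-membered carbon ring and an amide side chain. The right side is two molecules: the alkene `[CH2:5]=[CH:4]C(=O)N(C)C` and the ketene `[CH2:9]=[C:7]=O`. Two bonds break: C9-C5, between the two methylene carbons, and C4-C7, between the amide-bearing carbon and the ketone carbon. No new bond joins atoms that were apart on the left; the new double bonds lie on two bonds of the old ring. C5-C4 rises to a double bond, and this is the alkene, whose methylene end is C5. C9-C7 rises to a double bond, and this is the ketene, with C9 as its methylene end and the oxygen on C7. C4 is a stereocentre in the cyclobutanone as drawn; in the alkene it is a double-bond carbon and the stereocentre is gone. The two reaction energies told here are taken between the separate, relaxed molecules of the two sides, as the product side's energy less the reactant side's; throughout this class one molecule becomes two; everything here is at B3LYP-D3(BJ)/def2-SVP in the gas phase, the geometries and harmonic frequencies too. This step's reaction energy is 30.5 kcal/mol in electronic energy and 25.4 kcal/mol with zero-point energy: a correction of -5.1 kcal/mol. Zero-point energy is what vibrations hold even at absolute zero; one molecule ends as two, so some vibrations have turned into free motion, and the product side holds less zero-point energy. Over 8,144 computed steps of every class in which one molecule becomes two (up to 24 non-hydrogen atoms), the median correction is -3.8 kcal/mol, four in five from -5.0 kcal/mol to -2.4 kcal/mol; where no class is known, take 3.8 kcal/mol off the electronic reaction energy and keep a margin of 1.4 kcal/mol. Within the class, over 53 counted steps, the correction has its median at -4.6 kcal/mol; -5.0 kcal/mol to -4.4 kcal/mol holds four of five; the step told here stands under that range. The reaction energy with zero-point energy of a further step of this class is estimated by its electronic reaction energy less 4.6 kcal/mol, the margin being 0.4 kcal/mol, that range's farthest reach from its median; neither margin says how accurate a reaction energy is at this level: each measures the spread of the correction. Worked on this step, the rule by the count of molecules gives 26.7 kcal/mol; computed: 25.4 kcal/mol; 1.3 kcal/mol apart, inside the count's margin of 1.4 kcal/mol. By the class's median, 30.5 kcal/mol less 4.6 kcal/mol, the estimate for this step is 25.9 kcal/mol: a gap of 0.5 kcal/mol to the computed 25.4 kcal/mol, outside the class's margin of 0.4 kcal/mol; the nearer estimate is the class's.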